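What does it do to the barrier of this ring closure if the fluorine on the aldehyde's side chain is swapped for an isopropoxy group?

Let us take it slowly and begin with the drawings. The fluoro member is `C[C:1](=[CH2:2])[C:8](F)=[CH2:7].FC[CH:9]=[O:5]>>C[C:1]1=[C:8](F)[CH2:7][C@H:9](CF)[O:5][CH2:2]1`, and the isopropoxy member is `C[C:1](=[CH2:2])[C:8](F)=[CH2:7].CC(C)OC[CH:9]=[O:5]>>CC(C)OC[C@@H:9]1[CH2:7][C:8](F)=[C:1](C)[CH2:2][O:5]1`. Both start from the same diene, `[CH2:2]=[C:1](C)[C:8](=[CH2:7])F`, with a methyl group on C1 and a fluorine on C8. The end carbons of that diene are C2 and C7. The aldehyde brings C9 and O5, and here the two members part ways: one aldehyde is `[O:5]=[CH:9]CF`, the other `CC(C)OC[CH:9]=[O:5]`. C7-C9 and C2-O5 form, and the drawn product holds a ring of six atoms. In that product C8-C1 has become a double bond, while C7-C8, C1-C2 and C9-O5 each drop to a single bond. Now look at where the change sits. The fluorine or the isopropoxy group stands on the carbon next to C9, and C9 is an atom that gains a bond. Everything else is drawn alike.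

What might one guess from this alone? The forecaster reasoned that a fluorine one carbon from the carbonyl would pull electron density strongly and make C9 more electrophilic toward C7. It expected an alkoxy group in that place to withdraw noticeably less. It also thought the branched isopropyl group would get in the way near the forming C7-C9 bond. The forecaster concluded that the fluoro member should have the lower barrier, and it guessed a figure for the gap.

Unless something else is named, an energy here is an electronic energy at ωB97M-V/def2-TZVP on geometries from B3LYP-D3(BJ)/def2-SVP in the gas phase and a barrier is counted from the separated molecules. The blind forecast that the fluoro member would have the lower barrier holds: the barrier in electronic energy above the separated molecules at ωB97M-V/def2-TZVP//B3LYP-D3(BJ)/def2-SVP in the gas phase for the fluoro member, 21.6 kcal/mol, is lower than that for the isopropoxy member, 23.3 kcal/mol. On the size of the gap, the blind forecast of 2.0 kcal/mol for the gap by which the fluoro member would lie below the other, both barriers taken in electronic energy above the separated molecules at ωB97M-V/def2-TZVP//B3LYP-D3(BJ)/def2-SVP in the gas phase, came out 0.3 kcal/mol too large, which counts as a hit. Across the pair, the barrier in electronic energy above the separated molecules at ωB97M-V/def2-TZVP//B3LYP-D3(BJ)/def2-SVP in the gas phase of the isopropoxy member lies 1.7 kcal/mol above that of the fluoro member.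

Now for the transition states, and both members were followed through an endo one. Keep the two new bonds in view, beginning with C7-C9, the bond that reaches C9, and then C2-O5. The charges are IAO charges and the bond orders are of Wiberg's kind, in the IAO basis, at B3LYP-D3(BJ)/def2-SVP. The two members are about the same in the C7-C9 distance, the C2-O5 distance, the charge on C7, the charge on C2, the charge on C9 and the charge on O5, all at the transition state.

Next, set the two new bonds of each member against each other. At the transition state of the fluoro member, C2-O5 is less advanced than C7-C9, and at the transition state of the isopropoxy member, C7-C9 is further along than C2-O5. As for the position along the path, the transition state is central in both members.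

You will also want to know where the step ends. For the whole step, the reaction energy in electronic energy between the separate, relaxed molecules of the two sides at ωB97M-V/def2-TZVP//B3LYP-D3(BJ)/def2-SVP in the gas phase for the fluoro member, -30.3 kcal/mol, and that for the isopropoxy member, -30.0 kcal/mol, are about the same.

For a second view of the same pair, the barrier in electronic energy above the separated molecules at B3LYP-D3(BJ)/def2-SVP in the gas phase for the fluoro member, 15.2 kcal/mol, is lower than that for the isopropoxy member, 16.5 kcal/mol.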